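Look at the reactant with me, `COC(OC)[C:6](=[CH2:3])/[CH:4]=[CH:1]\[CH3:2]`, and start with what hangs on the reacting atoms. C6 carries the dimethoxymethyl group and a terminal methylene, C3. C6 is joined to C4, and C4 is doubly bonded to C1. C1 carries the methyl carbon C2, and H2 is one of the hydrogens on C2. The methyl group and C6 stand cis across the double bond between C1 and C4.

Now the product, `COC(OC)/[C:6]([CH3:3])=[CH:4]/[CH:1]=[CH2:2]`. What has happened? The former H2 sits on C3, which is now a methyl group. C2 has become a terminal methylene. So H2-C2 breaks and H2-C3 forms. C2-C1 rises to a double bond and C4-C6 rises to a double bond. C1-C4 drops to a single bond and C6-C3 drops to a single bond. The acetal carbon keeps all of its bonds.

What would you say with the drawings alone? A forecaster who saw only the structures reasoned that H2, C2, C1, C4, C6 and C3 would act as one cyclic array. It reasoned that the hydrogen would be handed over in a single pericyclic event, so the two bonds to H2 should change together. The forecaster judged the dimethoxymethyl group to be electronically mild and expected it to alter little. It reasoned that the two sets of alkenes should be close in energy, so the transition state should be central. The path should run in one stage, with no hidden intermediate on the way. The forecaster thought the barrier would be an intrinsically high one, because the hydrogen would have to bridge two carbons that are not bonded to each other.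

Now walk along the computed path. Two conventions come with us: the level is B3LYP-D3(BJ)/def2-SVP in the gas phase and the energies are given in electronic energy, unless something else is named; a barrier is counted from the minimum at the reactant end of the path. Also, the bond orders are of Wiberg's kind, in the IAO basis.

Where does H2 stand at the reactant end of the stretch? Keep your eye on its two carbon partners: at 3% of the stretch of the path in which the bonds change the electronic energy at B3LYP-D3(BJ)/def2-SVP in the gas phase is 13.1 kcal/mol above the minimum at the reactant end of the path, with H2-C3 at 2.02 Å (bond order 0.05), H2-C2 at 1.11 Å (0.90).

How high is the top? The path's own summit amounts to a barrier in electronic energy above the minimum at the reactant end of the path at B3LYP-D3(BJ)/def2-SVP in the gas phase that comes to 33.7 kcal/mol. A second level on the same geometry yields a barrier in electronic energy above the minimum at the reactant end of the path at ωB97M-V/def2-TZVP//B3LYP-D3(BJ)/def2-SVP in the gas phase that comes to 37.8 kcal/mol. On the height, the blind forecast of 34.0 kcal/mol for the barrier in electronic energy above the minimum at the reactant end of the path at B3LYP-D3(BJ)/def2-SVP in the gas phase came out 0.3 kcal/mol too high, which counts as a hit.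

And where along the stretch is that summit? In the calculation, the transition state comes at 49% of the stretch of the path in which the bonds change. Regarding its position, the blind forecast that the transition state would be central holds: judged by how far the bond changes have come, the transition state is central.

What about the two bonds to H2 at that place? At the transition state, H2-C2 and H2-C3 are about equally far along. The blind forecast that the two bonds would change together along the path is left without a verdict here.

Now go to the product end and look at the same two distances again: at 99% of the stretch of the path in which the bonds change the electronic energy at B3LYP-D3(BJ)/def2-SVP in the gas phase is 15.1 kcal/mol above the minimum at the reactant end of the path, with H2-C3 at 1.11 Å (bond order 0.89), H2-C2 at 2.06 Å (0.05).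

One question is left, the shape of the whole path: the blind forecast that the path would run in one stage holds: the path has a single stage.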